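As drawn, the carbon of the diazo group carries a phenylsulfonyl group and one hydrogen, and the alkyne carries a methylthio group at one end and a hydrogen at the other: `O=S(=O)(c1ccccc1)[CH:3]=[N+:2]=[N-:8].CS[C:6]#[CH:4]>>CS[C:6]1=[CH:4][C@@H:3](S(=O)(=O)c2ccccc2)[N:2]=[N:8]1`. The step drawn here, read from left to right, is a 1,3-dipolar cycloaddition of a diazo compound to an alkyne.

The diazo molecule is a chain of three reacting atoms. C3 is its carbon, bonded directly to the sulfur of the sulfonyl group, and that sulfur also bears two oxygens and the phenyl ring. N2 is the middle atom of the chain, with a formal positive charge, and N8 is its end, with a formal negative charge. The alkyne supplies the other two reacting atoms. C6 is bonded to the sulfur of the methylthio group, C4 bears the hydrogen, and the two are joined by a triple bond.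

The labels tell which ends meet. C3 pairs with C4, the alkyne carbon bearing hydrogen, and N8 pairs with C6, the alkyne carbon bearing sulfur. Two bonds form, C3-C4 and N8-C6. C3-N2 drops to a single bond, and C4-C6 drops to a double bond. N8-N2 is drawn as a double bond on both sides of the arrow.

New in the product is a five-membered ring with no formal charges, in which C4 lies between the two carbons that bear sulfur groups. C3 now bears its hydrogen and the phenylsulfonyl group as a stereocentre of the drawn configuration, C4 its hydrogen, and C6 the methylthio group.

Electronic energies in the gas phase, barriers from the separated molecules; both levels on geometries from B3LYP-D3(BJ)/def2-SVP. From B3LYP/def2-SVP to B3LYP-D3(BJ)/def2-SVP this step's barrier goes from 18.5 kcal/mol to 8.2 kcal/mol: by -10.3 kcal/mol. That move has a median of -7.9 kcal/mol in its class (226 steps computed alike) and runs from -9.7 kcal/mol to -6.2 kcal/mol in eight of ten: this step lies under the lower end of that span. In eight of ten or more of these steps the class's median, added to the barrier at B3LYP/def2-SVP, gave the barrier at B3LYP-D3(BJ)/def2-SVP to within 1.8 kcal/mol: on a next step of the class computed alike allow for that much. Held against this step: the sum, 10.6 kcal/mol, lies 2.4 kcal/mol from the barrier at B3LYP-D3(BJ)/def2-SVP, 8.2 kcal/mol: outside the allowance.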